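`c1ccc([C:6]#[N+:7][N-:5][C:1](c2cccnc2)=[CH2:2])cc1>>c1ccc([C:6]2=[N:7][N:5]=[C:1](c3cccnc3)[CH2:2]2)cc1`

`N#CC[C:1](=[CH2:2])[N-:5][N+:7]#[C:6]c1ccccc1>>N#CC[C:1]1=[N:5][N:7]=[C:6](c2ccccc2)[CH2:2]1`

Read from left to right, both reactions drawn here are of one class: each is a 1,5-electrocyclisation of an N-vinyl nitrile imine.

The single change between the two structures is the group on C1. The 3-pyridyl member carries a pyridine ring there, with one ring carbon between the point of attachment and the ring nitrogen. The cyanomethyl member carries a methylene bearing a cyano group. Everything else is the same in both. Each reactant is an open chain of five atoms, running C2, C1, N5, N7, C6. C2 is a terminal methylene, double-bonded to C1. N5 carries the formal negative charge and N7 the formal positive charge. N7 is triple-bonded to C6, which bears a phenyl ring. The two ends of the chain join: C6-C2 forms, the one new bond in each reaction, and no bond breaks outright. In the drawing, C1-C2 drops to a single bond, N5-C1 rises to a double bond, and C6-N7, triple in the reactant, is double in the product. The changed group stands on C1, which gets no new bond of its own. C1 is next to C2, one end of the new bond, and the group stays on C1 untouched. Each product is a neutral five-membered ring with two adjacent nitrogens and one methylene carbon.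

Both kinds of energy are asked on one set of geometries, optimised at B3LYP-D3(BJ)/def2-SVP, with the harmonic frequencies from there; the barriers are told at B3LYP-D3(BJ)/def2-SVP, in the gas phase, all of them; at 1.0 kcal/mol or less a gap counts as too close to call; a barrier means, for both members, the height above the reactant at its lowest located minimum; the free energies are for 298.15 K, each molecule taken as an ideal gas at 1 atm.

The barriers in electronic energy are 16.0 kcal/mol for the 3-pyridyl member and 18.2 kcal/mol for the cyanomethyl member; the gap is 2.2 kcal/mol, and the lower barrier is the 3-pyridyl member's.

In free energy, the 3-pyridyl member has a barrier of 17.1 kcal/mol and the cyanomethyl member one of 18.7 kcal/mol: the 3-pyridyl member has the lower one, by 1.6 kcal/mol.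

With the change of the kind of energy the 3-pyridyl member's barrier moves by +1.1 kcal/mol and the cyanomethyl member's by +0.5 kcal/mol; with its sign, as the cyanomethyl member's barrier less the 3-pyridyl member's, the gap reads +2.2 kcal/mol and then +1.6 kcal/mol: a move of 0.6 kcal/mol.

For the 86 pairs counted in this class, which 59 reactions make up, the sizes of the moves have these medians: 0.7 kcal/mol for a barrier, 0.4 kcal/mol for a gap; for eight of ten gaps the move is 0.6 kcal/mol or less; where the gap is called in electronic energy, in 41 pairs, the order holds in free energy in 30, turns in none and is too close to call in 11; the count holds this pair too.

When a further pair of the class is taken up, the gap in electronic energy stands for the gap in free energy, give or take 0.6 kcal/mol in eight cases of ten; against a gap's 0.4 kcal/mol, a barrier's own median move is 0.7 kcal/mol: more, but not twice as much; the 0.6 kcal/mol comes from the spread of the gaps' moves and holds nothing of the error of the harmonic treatment.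

Worked on this pair: a move of 0.6 kcal/mol, within the 0.6 kcal/mol that eight of ten keep; the pair's order holds: the 3-pyridyl member has the lower barrier in electronic energy and in free energy.

How often such an estimate holds was counted on some computed cases of the class; for further cases it may hold less often.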